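Start with the bonds to be made and broken in `CC(C)(C)Oc1cc[n:7][c:1]([N:9]=[N+:6]=[N-:3])c1>>CC(C)(C)Oc1cc[n:7]2[c:1](c1)[n:9][n:6][n:3]2`. The bond to be made is N7-N3, and every link already present in the drawing stays in place. The step drawn here, read from left to right, is an azide-tetrazole ring closure.

Let us go through the structures slowly. What is the reactant? It is a pyridine ring carrying two groups, an azide and a tert-butoxy group. What is the product? It is a neutral molecule with the same atoms, in which a tetrazole ring is fused to the pyridine ring. Nothing leaves and nothing comes in, so you are looking at one molecule reorganising its own bonds.

Where does the azide sit? It sits on C1, the ring carbon right beside the ring nitrogen N7. Follow the chain outward from C1. N9 is bonded to C1. N6 is the central nitrogen, with a formal positive charge as drawn. N3 is the terminal nitrogen, with a formal negative charge as drawn.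

Which atoms meet? N3 and N7 do. N3 begins with one neighbour, N6, and ends with two, N6 and N7. N7 begins with two neighbours, C1 and a ring carbon bearing hydrogen, and ends with three. Now walk round the new ring: N7, C1, N9, N6, N3, and back to N7. N7 and C1 become the atoms that the two rings share.

What about the bonds already there? C1-N9 is a single bond as drawn in the azide, and it gains double-bond character in the new ring. N9-N6 is drawn double in the azide, and it loses double-bond character in the new ring. N6-N3 is drawn double in the azide, and in the product it lies in the new ring. The product is drawn with no formal charges.

What else stands near the reacting atoms? The third neighbour of C1 is a ring carbon bearing hydrogen, and that carbon is bonded to the ring carbon holding the tert-butoxy group. You reach that carbon in two ring bonds from C1 and in three from N7, whichever way round you go. The oxygen of the group is joined to a carbon with three methyl groups. The three remaining ring carbons each bear hydrogen.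

Counted from the minimum at the reactant end of the path, the energies are electronic, at B3LYP-D3(BJ)/def2-SVP in the gas phase; how far a bond has come is measured by the share made of its change in Wiberg bond order from end to end of the path. The step has a barrier of 20.0 kcal/mol and a reaction energy of +1.3 kcal/mol. The saddle point has N7-N3 at 1.99 Å (bond order 0.44). The 382 steps of its class, computed alike, have a median of 36% for how far the forming bond has come at the saddle point, and eight of ten lie between 23% and 39%; here it is 37%: this step lies inside that span. Up to a reaction energy of +0.9 kcal/mol, their median, these steps make up the half with the lower reaction energies, with saddle points at a median of 25%; the other half at 38%: in this class the bonds have come less far at the saddle points of the steps with the lower reaction energies; this step is of the half with the higher reaction energies. Its class beside two others computed alike, in the order of their median reaction energies; each gives that median and the median of how far the bonds have come at the saddle points: 222 steps of the kind a diimide reduction of an alkene: -71.4 kcal/mol, 21%; 43 steps of the kind a retro-Diels-Alder loss of an alkene from a bicyclooctadiene to an arene: -10.3 kcal/mol, 50%; this step's own class, 382 steps: +0.9 kcal/mol, 36%. On a next step of this step's class allow for 13 points to either side of the class's median: eight of ten or more of its steps lie within that; less far the lower that next step's reaction energy. With the geometries unchanged, a better level, ωB97M-V/def2-TZVP, gives this step a reaction energy of -4.4 kcal/mol. In electronic energy the step is therefore downhill, not uphill. At ωB97M-V/def2-TZVP the median reaction energy for this step's class would be about -5 kcal/mol in place of +0.9 kcal/mol, so over half of the steps counted for it are downhill, not uphill.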